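`C/[N:5]=[N+:9](\C)[N-:6]C(=O)C(F)(F)F.c1cncc([C:1]#[CH:3])c1>>C[N:5]1[N:9](C)[N:6](C(=O)C(F)(F)F)[C:1](c2cccnc2)=[CH:3]1`

`C/[N:5]=[N+:9](\C)[N-:6]C(=O)C(F)(F)F.COC[C:1]#[CH:3]>>COC[C:1]1=[CH:3][N:5](C)[N:9](C)[N:6]1C(=O)C(F)(F)F`

Each of the two reactions drawn here, read from left to right, is a 1,3-dipolar cycloaddition of an azimine to an alkyne.

The 3-pyridyl member and the methoxymethyl member differ at one spot, the group on C1. In the 3-pyridyl member that group is a pyridine ring, attached through a ring carbon with one carbon between it and the ring nitrogen. In the methoxymethyl member it is a methylene joined to the oxygen of a methyl ether. The rest is shared by both. The azimine is a chain of three nitrogens, N5, N9 and N6. N5 carries a methyl group and is drawn double-bonded to N9. N9 carries the other methyl group and the formal plus charge. N6 carries the formal minus charge and a trifluoroacetyl group. The alkyne is terminal: C1 and C3 are joined by a triple bond, and C3 carries the hydrogen.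

Two bonds form, N5-C3 and N6-C1. No bond breaks outright. N5-N9 drops to a single bond, and C3-C1 goes from triple to double. The varied group sits directly on C1, an atom that gains a bond to nitrogen in the reaction. Each product is a neutral five-membered ring of N5, N9, N6, C1 and C3, with the double bond between C1 and C3. The methyl groups stay on N5 and N9, the trifluoroacetyl group stays on N6, and the varied group ends up on the ring carbon next to N6.

The kind of energy and the medium stay the same throughout: electronic energy, in the gas phase; the energies at both levels rest on the geometries optimised at B3LYP-D3(BJ)/def2-SVP; gaps of 1.0 kcal/mol or less are left uncalled; a barrier means, for both members, the height above the separated molecules.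

The 3-pyridyl member comes to a barrier of 4.9 kcal/mol at B3LYP-D3(BJ)/def2-SVP, the methoxymethyl member to one of 3.5 kcal/mol; the methoxymethyl member's is the lower by 1.4 kcal/mol.

At ωB97M-V/def2-TZVP, the 3-pyridyl member has a barrier of 12.8 kcal/mol and the methoxymethyl member one of 10.1 kcal/mol: the methoxymethyl member has the lower barrier, by 2.7 kcal/mol.

The change from B3LYP-D3(BJ)/def2-SVP to ωB97M-V/def2-TZVP moves the 3-pyridyl member's barrier by +7.9 kcal/mol and the methoxymethyl member's by +6.6 kcal/mol: the gap (the methoxymethyl member's barrier less the 3-pyridyl member's) goes from -1.4 kcal/mol to -2.7 kcal/mol and so moves by 1.3 kcal/mol.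

Over 354 counted pairs, made of 297 reactions of this class, 6.0 kcal/mol is the median size of a barrier's move and 0.5 kcal/mol that of a gap's; eight of ten gaps move by 1.6 kcal/mol or less; the order that is called at B3LYP-D3(BJ)/def2-SVP, in 213 pairs, stands at ωB97M-V/def2-TZVP in 187, is turned round in 1 and is too close to call in 25; the class's count takes in this pair too.

As for a further pair of this class, carry the gap over from B3LYP-D3(BJ)/def2-SVP to ωB97M-V/def2-TZVP unchanged and allow 1.6 kcal/mol, which covers eight cases of ten; against a gap's 0.5 kcal/mol, a barrier's own median move is 6.0 kcal/mol: twice as much or more; none of these numbers says how accurate either level is.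

Here the gap moves by 1.3 kcal/mol, which is within the allowance of 1.6 kcal/mol; the pair's order holds: the methoxymethyl member has the lower barrier at B3LYP-D3(BJ)/def2-SVP and at ωB97M-V/def2-TZVP.

How often such an estimate holds was counted on some computed cases of the class; for further cases it may hold less often.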